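`C/[N:6]=[CH:9]/[O:2][C:3](=O)CC#N`

N6-C3 has to form and O2-C3 has to break in `C/[N:6]=[CH:9]/[O:2][C:3](=O)CC#N>>C[N:6]([CH:9]=[O:2])[C:3](=O)CC#N`. As drawn, from left to right, this step is a Mumm rearrangement. The left side is an open chain with no ring: a methyl group sits on N6, N6 is double-bonded to C9, and C9 carries one hydrogen and a single bond to O2. O2 links C9 to the acyl carbon C3, which bears a carbonyl oxygen and a methylene group, and that methylene carries the cyano group. C3 passes from O2 to N6. C9-O2 rises to a double bond, and C9-N6 drops to a single bond. The right side is also an open chain, an imide: N6 has three single bonds to carbon, one each to the methyl group, C9 and C3. C9 is now a formyl carbon, with O2 as its carbonyl oxygen and its one hydrogen beside it. C3 is the second carbonyl carbon on N6.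

The geometries come from B3LYP-D3(BJ)/def2-SVP and stay the same at both levels; the comparison is of electronic energies in the gas phase; each reaction energy is taken between the reactant and the product, each at its lowest located minimum. This step's reaction energy is -19.6 kcal/mol at B3LYP/def2-SVP and -20.2 kcal/mol at B3LYP-D3(BJ)/def2-SVP: the reaction energy shifts by -0.6 kcal/mol. For this class (155 counted steps), the shift has its median at -2.5 kcal/mol; -3.3 kcal/mol to -1.1 kcal/mol holds eight of ten; this step is among those counted and lies over that span. As to a further step of the class, the class's rule gives that step's reaction energy at B3LYP-D3(BJ)/def2-SVP as the one at B3LYP/def2-SVP less 2.5 kcal/mol; 1.4 kcal/mol is the margin, that span's farthest reach from its median; what the margin covers is the shift's spread among the counted steps, not the error of either level; 1.4 kcal/mol of margin on a median of 2.5 kcal/mol is more than half: what carries to a further step is the direction of the shift more than its size. Worked on this step, -19.6 kcal/mol less 2.5 kcal/mol makes -22.1 kcal/mol; the value computed at B3LYP-D3(BJ)/def2-SVP is -20.2 kcal/mol, 1.9 kcal/mol away, outside the margin; the rule aside, only 0.6 kcal/mol separates the value at B3LYP/def2-SVP from the value at B3LYP-D3(BJ)/def2-SVP: the estimate lies further off than that.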